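Three groups sit on or next to the reacting atoms of the step `[H]/N=[C:6](/[CH:4]=[CH:9]\C)[NH:7]O>>C[CH:9]([CH:4]=[C:6]=N)[NH:7]O`: an imino group on C6, a hydroxyl group on N7 and a methyl group on C9. A class means here the same pattern of bonds that form, break or change their order, between the same elements; its members are steps of two public data sets, computed anew.

The reactant is an open chain with no ring. C6 has three partners: the imino nitrogen, held by a double bond; N7, held by a single bond; and the alkenyl carbon C4. N7 bears one hydrogen and the hydroxyl group, and with them forms a hydroxyamino group on C6. C4 bears one hydrogen and is joined by a double bond to C9, which bears one hydrogen and the methyl group. The four reacting atoms therefore lie in one connected run, N7, C6, C4, C9, with N7 and C9 at its two ends. The imino nitrogen, the hydroxyl group and the methyl group lie outside this run. The hydroxyamino group changes its carbon in this step, from C6 to C9. N7-C9 forms and N7-C6 breaks. C4-C9 drops to a single bond, and C6-C4 rises to a double bond. Every atom keeps its hydrogens, so reactant and product are isomers. At the saddle point N7, C6, C4 and C9 form a ring of four atoms. The product is an open chain with a new N7-C9 bond: C9 now bears the hydroxyamino group, the methyl group and one hydrogen, and C6 bears two double bonds, one to C4 and one to the imino nitrogen, a cumulated unit.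

The geometries come from B3LYP-D3(BJ)/def2-SVP; the barriers, electronic energies in the gas phase, count from the minimum at the reactant end of the path. From B3LYP/def2-SVP to B3LYP-D3(BJ)/def2-SVP this step's barrier goes from 59.4 kcal/mol to 58.7 kcal/mol: by -0.7 kcal/mol. Among the 181 steps of its class computed alike the median move is -0.4 kcal/mol; between -1.1 kcal/mol and +0.1 kcal/mol lie eight of ten: this step lies inside that span. Between B3LYP/def2-SVP and B3LYP-D3(BJ)/def2-SVP the class's median move is small, -0.4 kcal/mol: on a next step of this class computed alike it is the allowance that counts: 0.7 kcal/mol around the barrier at B3LYP/def2-SVP with the median added, as in eight of ten or more of these steps. This step's own sum, 59.0 kcal/mol, misses its barrier at B3LYP-D3(BJ)/def2-SVP by 0.3 kcal/mol: within the allowance; with nothing added the two barriers lie 0.7 kcal/mol apart; this step is itself among the 181 steps counted.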